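The question is how high the barrier of this step stands, and how that figure depends on where the count starts and on the level of theory.

The reaction as drawn is `C1[CH:4]=[CH:7][CH:1]=[CH:6]1.N#C/[CH:2]=[CH:8]/C(F)(F)F>>N#C[C@H:2]1[C@@H:4]2C[C@@H:6]([CH:1]=[CH:7]2)[C@@H:8]1C(F)(F)F`. The cyano group sits on C2 and the trifluoromethyl group on C8, so each alkene carbon of the second molecule carries one substituent and one hydrogen. C4 and C6 are the ends of the diene unit in the five-membered ring, and the methylene carbon of that ring links them. Two bonds form, C4-C2 and C6-C8. C7-C1 rises to a double bond, while C4-C7, C1-C6 and C2-C8 each drop to a single bond. As drawn, from left to right, this step is a Diels-Alder reaction. The reacting atoms form a ring of six atoms at the transition state, which is endo with the cyano group as reference.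

The forecaster reasoned that both groups pull electron density from the alkene, and that this should lower the barrier. It argued that a diene locked in its reactive shape should keep the barrier low. The forecaster expected a strongly exothermic reaction, since pi bonds give way to sigma bonds.

To put a figure on the climb, a convention comes first: energies are given in electronic energy at ωB97M-V/def2-TZVP//B3LYP-D3(BJ)/def2-SVP in the gas phase, unless something else is named, and a barrier is counted from the separated molecules. The saddle point then stands at a barrier of 11.4 kcal/mol in electronic energy above the separated molecules at ωB97M-V/def2-TZVP//B3LYP-D3(BJ)/def2-SVP in the gas phase. The blind forecast of 15.0 kcal/mol for the barrier in electronic energy above the separated molecules at ωB97M-V/def2-TZVP//B3LYP-D3(BJ)/def2-SVP in the gas phase lies 3.6 kcal/mol over the calculated value.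

The complex of the two partners offers a second zero. Counted from it, the same saddle point has a barrier of 16.8 kcal/mol in electronic energy above the complex of the two partners at ωB97M-V/def2-TZVP//B3LYP-D3(BJ)/def2-SVP in the gas phase. The same comparison can be made at the level of the geometries. Counted from the complex of the two partners the barrier in electronic energy at B3LYP-D3(BJ)/def2-SVP in the gas phase is 7.7 kcal/mol higher than counted from the separated molecules. One caution: in a basis of this size each partner borrows the other's basis functions once the two are close, which lowers the complex and the transition state by a few kcal/mol against the separated molecules (basis-set superposition).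

Next comes the level of theory, with the structures left as they are. In this comparison, keeping the structures of the saddle point and of the minima on both sides as B3LYP-D3(BJ)/def2-SVP gave them, the barrier in electronic energy above the separated molecules in the gas phase is 5.4 kcal/mol at B3LYP-D3(BJ)/def2-SVP, 11.0 kcal/mol at M06-2X/def2-TZVP, 6.9 kcal/mol at PBE0-D3(BJ)/def2-TZVP and 11.4 kcal/mol at ωB97M-V/def2-TZVP. The shifts against the geometry's own level come next. Set against B3LYP-D3(BJ)/def2-SVP, M06-2X/def2-TZVP//B3LYP-D3(BJ)/def2-SVP raises the barrier, counted from the separated molecules, by 5.7 kcal/mol, both in electronic energy in the gas phase. In the same way, set against B3LYP-D3(BJ)/def2-SVP, PBE0-D3(BJ)/def2-TZVP//B3LYP-D3(BJ)/def2-SVP raises the barrier, counted from the separated molecules, by 1.5 kcal/mol, both in electronic energy in the gas phase.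

The step leads on to the norbornene-type product. The path ends with a reaction energy in electronic energy between the minima at the two ends of the path at ωB97M-V/def2-TZVP//B3LYP-D3(BJ)/def2-SVP in the gas phase that comes to -30.5 kcal/mol. The geometry's own level has a reaction energy in electronic energy between the minima at the two ends of the path at B3LYP-D3(BJ)/def2-SVP in the gas phase that comes to -25.0 kcal/mol. The two sides as separate molecules have a reaction energy in electronic energy between the separate, relaxed molecules of the two sides at ωB97M-V/def2-TZVP//B3LYP-D3(BJ)/def2-SVP in the gas phase that comes to -35.9 kcal/mol. The blind forecast of -37.0 kcal/mol for the reaction energy in electronic energy between the separate, relaxed molecules of the two sides at ωB97M-V/def2-TZVP//B3LYP-D3(BJ)/def2-SVP in the gas phase lies 1.1 kcal/mol under the calculated value and counts as a hit.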